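Start with what you can read off the drawing, the groups on and next to the reacting atoms: `[CH3:9][OH:8].COC(OC)C(C)(C)[CH:5]=[O:7]>>[CH2:9]=[O:8].COC(OC)C(C)(C)[CH2:5][OH:7]`. The step drawn here, read from left to right, is an uncatalysed transfer of two hydrogens from an alcohol to a carbonyl group. Who are the two partners? The alcohol is methanol, `[CH3:9][OH:8]`: C9 carries three hydrogens, H9 among them, and the hydroxyl oxygen O8, which carries H8. The carbonyl partner is the aldehyde `COC(OC)C(C)(C)[CH:5]=[O:7]`. Its C5 carries one hydrogen and the doubly bonded O7, and its third neighbour is a carbon with two methyl groups and a dimethoxymethyl group. Which bonds must change? H9 passes from carbon to carbon: H9-C9 breaks and H9-C5 forms. H8 passes from oxygen to oxygen: O8-H8 breaks and H8-O7 forms. You can also see that C9-O8 rises to a double bond and C5-O7 drops to a single bond. What stands on the right? You find formaldehyde, `[CH2:9]=[O:8]`, with two hydrogens on C9 and none on O8. Beside it is the alcohol `COC(OC)C(C)(C)[CH2:5][OH:7]`, in which C5 carries two hydrogens and O7 carries the former H8. One level serves throughout, B3LYP-D3(BJ)/def2-SVP, and the energies are electronic; each barrier stands above the separated molecules; nothing was optimised in a solvent model: the gas-phase geometries are kept, and the energy in such a model is computed on them as they are. This step's barrier is 18.9 kcal/mol in the gas phase and 22.2 kcal/mol in a conductor-like polarizable continuum model of acetonitrile: the change of medium shifts the barrier by +3.3 kcal/mol. Among the steps counted for the class, 249 in all, the median of the shifts is +2.4 kcal/mol, and +1.7 kcal/mol to +3.0 kcal/mol is the span of eight in ten; this step belongs to those counted and lies above that span. When a further step of the class is taken up, the estimate of the barrier in the conductor-like model of acetonitrile is the value in the gas phase plus 2.4 kcal/mol, in most cases within 0.7 kcal/mol, the farthest that the span runs from its median; the margin speaks of the shift alone and leaves open whether the continuum model is right. For the step at hand, 18.9 kcal/mol plus 2.4 kcal/mol gives 21.3 kcal/mol; in the conductor-like model of acetonitrile the calculation finds 22.2 kcal/mol, and that leaves 0.9 kcal/mol, outside the margin; with nothing added the gap would be 3.3 kcal/mol.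

How often such an estimate holds was counted on some computed cases of the class; for further cases it may hold less often.

This step's gas-phase barrier is better taken from ωB97M-V/def2-TZVP, which on the same geometries gives 29.1 kcal/mol.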